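At the reactant end of the path two species lie side by side, with every bond still as drawn. One is the hydroxide ion, `[OH-:8]`, whose oxygen O8 carries the negative charge. The other is the epoxide `FC(F)(F)[C@@H]1[CH2:9][O:5]1`, a three-membered ring made of the oxygen O5, the methylene carbon C9 and a stereogenic carbon that bears the trifluoromethyl group. The product, `FC(F)(F)[C@H]([CH2:9][OH:8])[O-:5]`, is an open chain: O8 is now attached to C9 as a hydroxyl group, and the negative charge stands on O5, which remains bound to the carbon next to the trifluoromethyl group. Reading the two sides against each other, the bookkeeping is brief. O8-C9 forms. C9-O5 breaks, and the ring opens at its methylene corner. The stereogenic carbon keeps all four of its neighbours, so no bond to it is touched.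

What the drawn structures leave open can be put as three questions. How high does the energy stand at the top of the path? Where along the bond changes does that top lie? And does the exchange at C9 pass through any resting place, or is it made in a single sweep?

Some conventions are needed before the path can be followed. For the energies, the level is B3LYP-D3(BJ)/ma-def2-SVP (with p functions on hydrogen) in a conductor-like polarizable continuum model of methanol and the energies are given in electronic energy, unless something else is named; a barrier is counted from the complex of the two partners; the geometries were optimised in that medium too. For the bonds, the bond orders are of Wiberg's kind, in the IAO basis.

The place to look at the outset is the gap between O8 and C9, set against the ring bond on the other side of the same carbon. In the calculation, 2% into the stretch of the path in which the bonds change, the electronic energy at B3LYP-D3(BJ)/ma-def2-SVP (with p functions on hydrogen) in a conductor-like polarizable continuum model of methanol stands at 3.8 kcal/mol above the complex of the two partners; O8-C9 is 2.62 Å long (bond order 0.05), C9-O5 is 1.46 Å long (0.88).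

From here the same two distances remain the quantities to watch, and the next matter is where the energy reaches its maximum. On this the computed path is explicit: the transition state comes at 40% of the stretch of the path in which the bonds change. In terms of the bonds, judged by how far the bond changes have come, the transition state is early.

Beyond the maximum, attention goes to C9 itself, which now has an oxygen on either side, and to what each of the two contacts amounts to there. At this stage, 48% into the stretch of the path in which the bonds change, the electronic energy at B3LYP-D3(BJ)/ma-def2-SVP (with p functions on hydrogen) in a conductor-like polarizable continuum model of methanol stands at 8.9 kcal/mol above the complex of the two partners; O8-C9 is 2.13 Å long (bond order 0.36), C9-O5 is 1.82 Å long (0.51). The progress of each bond can also be stated singly. For the ring bond, C9-O5 is half changed at 49% of the stretch of the path in which the bonds change; for the new bond, O8-C9 is half changed at 57% of that stretch.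

The question of a resting place is settled directly by the profile: along the path the bonds change in one stage.

There remains the height of the top. The optimised saddle point stands for a barrier in electronic energy above the complex of the two partners at B3LYP-D3(BJ)/ma-def2-SVP (with p functions on hydrogen) in a conductor-like polarizable continuum model of methanol that comes to 9.9 kcal/mol. Single-point energies on the same geometries yield a barrier in electronic energy above the complex of the two partners at ωB97M-V/def2-TZVP//B3LYP-D3(BJ)/ma-def2-SVP (with p functions on hydrogen) in a conductor-like polarizable continuum model of methanol that comes to 9.2 kcal/mol.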